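`CC(C)c1ccc([N:9]2[CH2:6][C:1]2(C#N)C#N)cc1`

The bonds to look at are C1-C6 and N9-C6 in `CC(C)c1ccc([N:9]2[CH2:6][C:1]2(C#N)C#N)cc1>>CC(C)c1ccc([N+:9](=[CH2:6])[C-:1](C#N)C#N)cc1`. The step drawn here, read from left to right, is a ring opening of an aziridine to an azomethine ylide.

The reactant is a neutral molecule built on a three-membered ring of one nitrogen and two carbons. The ring nitrogen is N9. It carries an aryl group, a benzene ring with an isopropyl group at the para position, and it bears no hydrogen. C6 is the ring methylene, with two hydrogens and bonds to N9 and C1. C1 is the third ring atom. It bears two cyano groups on the one carbon and has no hydrogen. The two ring carbons are therefore very different as drawn: one carries only hydrogens beyond the ring, the other only cyano groups. The isopropyl group stands at the far end of the benzene ring from N9, and it is drawn the same on both sides of the arrow.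

Now the changes. C1-C6 breaks, and the three-membered ring is gone. N9-C6 rises to a double bond, so C6 is now a methylene end doubly bound to nitrogen. N9 bears a formal positive charge and keeps its aryl group and its link to C1. C1 bears a formal negative charge and keeps both cyano groups. The two formal charges stand on neighbouring atoms, and the product as a whole is neutral. One molecule goes in, and one molecule comes out, with the same atoms.

Both barriers are electronic energies in the gas phase, counted from the reactant at its lowest located minimum, on geometries from B3LYP-D3(BJ)/def2-SVP. Between B3LYP-D3(BJ)/def2-SVP and B3LYP-D3(BJ)/def2-TZVP this step's barrier moves by +0.6 kcal/mol: from 24.1 kcal/mol to 24.7 kcal/mol. That move has a median of +0.6 kcal/mol in its class (57 steps computed alike) and runs from 0.0 kcal/mol to +0.6 kcal/mol in eight of ten: this step lies at the upper edge of that span. For a next step of this class computed alike: add the class's median to the barrier at B3LYP-D3(BJ)/def2-SVP and allow for 0.6 kcal/mol: so near the sum came to the barrier at B3LYP-D3(BJ)/def2-TZVP in eight of ten or more of these steps. For this step too the sum came within the allowance: 24.7 kcal/mol, 0.0 kcal/mol from its barrier at B3LYP-D3(BJ)/def2-TZVP. B3LYP-D3(BJ)/def2-TZVP puts this step's barrier too low: on the same geometries ωB97M-V/def2-TZVP gives 32.1 kcal/mol.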